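I start with what the forecaster could see: the structures, the bonds that change, the level and the medium. It could see no number of the calculation. So I put the step down as it was given: `O=C1c2ccccc2C(=O)N1CCN[c:5]1ccc[cH:4][cH:7]1.[CH3:1]>>O=C1c2ccccc2C(=O)N1CCN[C:5]1=CC=C[CH:4][C@H:7]1[CH3:1]`. The change drawn is an attack of a small carbon radical on a ring carbon of a six-membered aromatic ring.

I read the drawing. In the substrate C5 carries the nitrogen of the side chain. C7 is the ring carbon next to C5, and C4 is the ring carbon on the other side of C7. The methyl radical brings C1. One bond forms, C7-C1. In the product C7 carries C1 and one hydrogen. C7-C4 and C5-C7 are drawn as single bonds there, and the drawn radical centre is C4.

Now I follow the forecaster. The forecaster expected a clearly exothermic step and an early transition state. It expected the barrier to lie close to that of methyl adding to plain benzene. The forecaster reasoned that the lone pair of the nitrogen would stabilise the delocalised radical. It reasoned that the nitrogen would also make the attacked carbon a little more electron-rich. Both effects should lower the barrier slightly. The early transition state should capture only part of the product stabilisation. The forecaster judged that the far end of the side chain would have a weak effect on the ring. It expected a small penalty from the amino substituent next to the attacked carbon. It pictured a long forming bond at that early transition state.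

I need energies now, so I fix what they mean. To be clear, gas-phase electronic energy is meant, measured from the separate molecules. Both geometries and energies were computed with OrbMol v2 (a neural network potential).

The height comes next. The calculation shows a barrier of 6.9 kcal/mol. The blind forecast of 7.0 kcal/mol for the barrier lies 0.1 kcal/mol over the calculated value. The path was followed from one initial conformer.

I move on to the whole step. It comes out with a reaction energy of -18.7 kcal/mol, between the separated, relaxed molecules of both sides.

Now the ring bonds at the attacked carbon. I take one, then the other. The structures have C7-C4 measuring 1.39 Å at the path's start, a C7-C4 distance of 1.41 Å at the transition state and a C7-C4 distance of 1.50 Å at the product end of the path. The other ring bond shows C5-C7 measuring 1.40 Å at the path's start, a C5-C7 distance of 1.42 Å at the transition state and a C5-C7 distance of 1.51 Å at the product end.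

That leaves the new bond. The product has C7-C1 of length 1.55 Å at the product end. The saddle point has a C7-C1 distance of 2.21 Å at the saddle point. The forecast of 2.29 Å for C7-C1 is 0.08 Å longer than the calculated value. The potential approximates ωB97M-V with def2-TZVPD. To agree with DFT on similar steps, the energy of the separated reactants was raised by four tenths of a kcal/mol.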